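Start with what hangs on the reacting atoms in `c1ccc([C:7]2=[N:2][C@H:6](c3ccccc3)[CH2:4]2)cc1>>c1ccc([C:7](/[N:2]=[CH:6]/c2ccccc2)=[CH2:4])cc1`. C7 carries a phenyl group, and C6 carries a phenyl group plus one hydrogen. C4 is a methylene with no substituent, and N2 has no substituent either. Both phenyl rings are plain, with nothing on them. The reactant is a neutral four-membered ring of three carbons and one nitrogen, with one double bond inside the ring. That double bond joins C7 and N2; from N2 the ring runs through C6 and C4 back to C7, which places C4 opposite the nitrogen. C6 is the one stereocentre, drawn as a single enantiomer.

C4-C6 breaks, the ring opens, and an open chain is left. C4-C7 rises to a double bond, which makes C4 a terminal methylene on C7. N2-C6 rises to a double bond, drawn in the (E) form, and C6 is no longer a stereocentre. C7-N2 drops to a single bond, which leaves N2 joined by one single bond and one double bond.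

For this reaction's class there is a card (the numbers of one class's reactions, counted together), made from 32 reactions that we computed ourselves; as drawn, each is a four-electron ring opening of a 1-azetine; these reactions all start from a 1-azetine with a methoxy, phenyl or trifluoromethyl group at position 2 and an aryl or hetaryl group at position 4; where a reaction has more than one path, the card counts the one that forms the new carbon-nitrogen double bond in the (E) form. The level is ωB97M-V/def2-TZVP//B3LYP-D3(BJ)/def2-SVP in the gas phase, the energies are electronic, and a barrier counts from the minimum at the reactant end of the path. The card's median barrier is 31.5 kcal/mol, and eight of ten of its barriers lie between 30.4 kcal/mol and 34.4 kcal/mol. Tried on its own members, each left out in turn, the median of the others misses the calculated barrier by 1.6 kcal/mol on the mean; 69% of these estimates lie within two kcal/mol. Without this reaction in the count the card's median, its estimate, is 31.7 kcal/mol. For this reaction the calculation gives a barrier of 30.9 kcal/mol. Held against the range that eight in ten of the card's barriers fill, this barrier lies inside it. The estimate stands 0.8 kcal/mol too high, which is smaller than the 1.6 kcal/mol that the card errs by on the mean. At the saddle point, eight of ten of the card's reactions show C4-C6 at 2.09 Å to 2.16 Å; estimate 2.10 Å, calculation 2.10 Å.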